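On seeing the two structures, the forecaster thought of a substitution at a benzylic carbon in which the anionic oxygen would approach the methylene carbon opposite the bromine. Let us put the drawing on the board before we go on: `O[O-:4].Fc1ccc([CH2:8][Br:5])cc1>>O[O:4][CH2:8]c1ccc(F)cc1.[Br-:5]`. Two bonds change. O4-C8 forms, C8-Br5 breaks, and bromide leaves as `[Br-:5]` beside `O[O:4][CH2:8]c1ccc(F)cc1`. For names, partner A is `[O-:4]O`, which bears O4, and partner B is `Fc1ccc([CH2:8][Br:5])cc1`, which bears Br5 and C8.

Now the reasoning behind the barrier. The forecaster reasoned that the ring should steady the positive charge building at the primary carbon. It thought that the neighbouring oxygen lone pairs would make the anion a strong nucleophile, and that bromide should leave readily. The forecaster argued that a polar continuum would stabilise the free anion, so that the climb should come out moderate in size. On the geometry, the forecaster reasoned that a strongly exothermic displacement should stretch the bond to bromine only somewhat, and that the bond to oxygen should still be long. Weighing the one bond against the other, it would call the transition state central.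

We turn to the calculated saddle point, and we start with geometry. It has a single imaginary frequency of 269i cm-1, and the path has a single stage. The new bond is where we look next: the optimised structure has O4-C8 at 2.46 Å at the transition state, against O4-C8 at 1.43 Å at the product end of the path. The blind forecast of 2.10 Å for O4-C8 at the transition state was 0.36 Å too short. The other axis of the motion is the bond to bromine, and there we find C8-Br5 at 2.02 Å at the reactant end of the path and then C8-Br5 at 2.26 Å at the transition state. On that length, the forecast of 2.40 Å for C8-Br5 was 0.14 Å too long, which counts as a hit.

How far has the bonding itself moved? A word on terms: by bond order is meant the Wiberg bond order in the IAO basis, by charge the IAO charge, at B3LYP-D3(BJ)/ma-def2-SVP (with p functions on hydrogen). At the saddle point we have O4-C8 with a bond order of 0.16 at the transition state and C8-Br5 with a bond order of 0.64. Turned into progress, on average the two forming and breaking bonds stand at 23% of their change in bond order. As for charge flow between the two molecules, partner A has given up 0.17 e of charge at the transition state. Regarding the position of this structure along the path, the blind forecast that the transition state would be central does not hold: the saddle point is early.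

That leaves the energies, and we need a convention for them: what follows is electronic energy at ωB97M-V/def2-TZVP on geometries from B3LYP-D3(BJ)/ma-def2-SVP (with p functions on hydrogen) in a conductor-like polarizable continuum model of acetonitrile wherever nothing else is named, with each barrier counted from the separated molecules; the geometries were optimised in that medium too. We can split the climb into what each molecule pays and what the pair gets back. In that split, the 0.2 kcal/mol of electronic energy to distort partner A, the 4.6 kcal/mol of electronic energy to distort partner B and the electronic interaction energy of -5.0 kcal/mol between them add up to the barrier of -0.2 kcal/mol in electronic energy above the separated molecules at B3LYP-D3(BJ)/ma-def2-SVP (with p functions on hydrogen) in a conductor-like polarizable continuum model of acetonitrile. The whole reaction comes with a reaction energy in electronic energy between the separate, relaxed molecules of the two sides at ωB97M-V/def2-TZVP//B3LYP-D3(BJ)/ma-def2-SVP (with p functions on hydrogen) in a conductor-like polarizable continuum model of acetonitrile that comes to -49.9 kcal/mol. What remains on the board is the height of the saddle point itself, and the calculation gives a barrier of 0.8 kcal/mol in electronic energy above the separated molecules at ωB97M-V/def2-TZVP//B3LYP-D3(BJ)/ma-def2-SVP (with p functions on hydrogen) in a conductor-like polarizable continuum model of acetonitrile. The blind forecast of 15.0 kcal/mol for the barrier in electronic energy above the separated molecules at ωB97M-V/def2-TZVP//B3LYP-D3(BJ)/ma-def2-SVP (with p functions on hydrogen) in a conductor-like polarizable continuum model of acetonitrile was 14.2 kcal/mol too high.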